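The bonds that have to change are read from the drawn step `CS(=O)(=O)[N:9]=[N+:2]=[N-:8].C1CC1[CH:3]=[CH2:7]>>CS(=O)(=O)[N:9]1[N:2]=[N:8][C@@H:3](C2CC2)[CH2:7]1`. N9-C7 and N8-C3 form, while N9-N2 and C7-C3 each drop to a single bond. The new ring has five atoms: N9, N2, N8, C3 and C7. The step drawn here, read from left to right, is a 1,3-dipolar cycloaddition of an azide to an alkene. Partner A is `CS(=O)(=O)[N:9]=[N+:2]=[N-:8]`, which bears N2, N8 and N9, and partner B is `[CH2:7]=[CH:3]C1CC1`, which bears C3 and C7. The sulfonyl group is attached to N9, the cyclopropyl ring is attached to C3, and C7 is a methylene end.

How long are the forming bonds at the transition state, and how far has each come? The optimised structure has lengths of 2.15 Å for N9-C7 and 2.17 Å for N8-C3 at the transition state. At the other end of the path the same bonds show N9-C7 measuring 1.48 Å at the product end of the path and N8-C3 measuring 1.49 Å. The bond orders are of Wiberg's kind, in the IAO basis and the charges are IAO charges, at B3LYP-D3(BJ)/def2-SVP. The saddle point carries a bond order of 0.34 for N9-C7 at the transition state and a bond order of 0.34 for N8-C3. Within the partners, the same structure shows a bond order of 1.32 for N9-N2, a bond order of 1.53 for C7-C3 and a bond order of 2.16 for N2-N8. The calculation finds a synchronicity of 0.98 at the transition state, and on average the two forming bonds stand at 35% of their change in bond order at the transition state. Where between reactant and product does this point lie? This is an early transition state, and the path has a single stage.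

Which partner gives electrons to the other? Partner B has given up 0.14 e of charge at the transition state, and partner A has taken up 0.14 e of charge at the transition state. Here the level is ωB97M-V/def2-TZVP//B3LYP-D3(BJ)/def2-SVP in the gas phase, energies are told in electronic energy and a barrier is measured from the separated molecules, save where something else is named. Among the frontier orbitals, the gap from the HOMO of partner B to the LUMO of partner A at B3LYP-D3(BJ)/def2-SVP, 4.5 eV, is smaller than the gap from the HOMO of partner A to the LUMO of partner B at B3LYP-D3(BJ)/def2-SVP, 8.6 eV.

What does it cost to bend each partner into shape? The electronic distortion energy of partner A at B3LYP-D3(BJ)/def2-SVP in the gas phase, 27.2 kcal/mol, is larger than that of partner B, 6.6 kcal/mol. The interaction between the bent partners enters the balance: the 27.2 kcal/mol of electronic energy to distort partner A, the 6.6 kcal/mol of electronic energy to distort partner B and the electronic interaction energy of -20.8 kcal/mol between them add up to the barrier of 13.0 kcal/mol in electronic energy above the separated molecules at B3LYP-D3(BJ)/def2-SVP in the gas phase.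

How high is the barrier? The calculation gives a 19.9 kcal/mol barrier at ωB97M-V/def2-TZVP//B3LYP-D3(BJ)/def2-SVP in the gas phase, in electronic energy, above the separated molecules. And where does the step end? Its end point lies at a -30.2 kcal/mol reaction energy at ωB97M-V/def2-TZVP//B3LYP-D3(BJ)/def2-SVP in the gas phase, in electronic energy, between the separate, relaxed molecules of the two sides.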